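`CC(=O)[C:5]#[N+:6][O-:8].O=C[CH:1]=[CH2:7]`

An acetyl group sits on C5 and a formyl group on C1, and C7 is a methylene end, in the step as drawn: `CC(=O)[C:5]#[N+:6][O-:8].O=C[CH:1]=[CH2:7]>>CC(=O)[C:5]1=[N:6][O:8][CH2:7][C@H:1]1C=O`.

The step drawn here, read from left to right, is a 1,3-dipolar cycloaddition of a nitrile oxide to an alkene.

Which molecules stand on the left? The nitrile oxide `CC(=O)[C:5]#[N+:6][O-:8]` has C5 triply bonded to N6 and N6 singly bonded to O8, with a formal positive charge on N6 and a formal negative charge on O8. The alkene is propenal, `[CH2:7]=[CH:1]C=O`, and its carbon-carbon double bond is C1-C7.

What stands on the right? One molecule, `CC(=O)[C:5]1=[N:6][O:8][CH2:7][C@H:1]1C=O`, with a ring of five atoms: C5, N6, O8, C7 and C1. It carries no formal charges.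

Which bonds are new? Two bonds form: C5-C1 joins the nitrile oxide's carbon to the alkene carbon with the formyl group, and O8-C7 joins the nitrile oxide's oxygen to the methylene end.

Which bonds are gone? As drawn, no bond breaks outright. C1-C7 drops to a single bond, and C5-N6, triple on the left, is a double bond on the right.

Where do the two carbonyl groups stand in the product? They stand on neighbouring ring atoms, C5 and C1. C1 bears one hydrogen and is a stereocentre, drawn in one configuration.

The geometries, the harmonic frequencies and the energies all come from one level, B3LYP-D3(BJ)/def2-SVP in the gas phase; the class is one in which two molecules become one; both reaction energies are taken between the separate, relaxed molecules of the two sides, the reactant side's energy being taken off the product side's.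

A correction of +4.2 kcal/mol leads from this step's reaction energy of -44.5 kcal/mol in electronic energy to -40.3 kcal/mol with zero-point energy.

The correction is a change in zero-point energy, the energy that every vibration keeps even at absolute zero: two molecules end as one, so free motion has turned into further vibrations, and the product side holds more zero-point energy.

For the 22,029 computed steps of whatever class in which two molecules become one, the largest with 28 non-hydrogen atoms, the corrections centre on a median of +4.5 kcal/mol, with four in five between +3.4 kcal/mol and +5.6 kcal/mol; for a similar step of a class not counted here: add 4.5 kcal/mol to its electronic reaction energy; margin 1.1 kcal/mol. That margin comes from the classes counted, most of them cycloadditions, and holds less often outside them.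

Within the class, over 1,539 counted steps, the correction has its median at +3.8 kcal/mol; +3.0 kcal/mol to +4.6 kcal/mol holds four of five; this step's own correction lies inside that range.

On a further step of the class the estimate of the reaction energy with zero-point energy is its electronic reaction energy plus 3.8 kcal/mol, give or take 0.8 kcal/mol (how far that range reaches from its median); a margin here is on the correction alone, not on the reaction energy's own accuracy.

For this step the coarser estimate is -40.0 kcal/mol, the computed value -40.3 kcal/mol: 0.3 kcal/mol away, inside the coarser rule's margin of 1.1 kcal/mol.

With the class's median instead, -44.5 kcal/mol plus 3.8 kcal/mol makes -40.7 kcal/mol, 0.4 kcal/mol away from the computed -40.3 kcal/mol, inside the class's margin of 0.8 kcal/mol; of the two the rule by the count of molecules lands nearer.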